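Here is the problem as it is set. Take the reaction `CC(C)=C(N)N[CH:5](C)[OH:1]>>CC(C)=C(N)N[C:5](C)=[O:1].[H][H]`, in which one molecule gives an amide and dihydrogen. How high is the barrier, and which of C5-H5 and H1-H5 is further along at the transition state? The convention for the answer is this: the level is B3LYP-D3/TZVP in the gas phase and the energies are given in electronic energy, unless something else is named; a barrier is counted from the reactant as the data set optimised it on its own. The energies are the RGD1 data set's own, at B3LYP-D3/TZVP; the set assigned the saddle point to this reaction with a trained classifier and reports no path followed from it at a DFT level; bond orders and charges are ours, at B3LYP-D3(BJ)/def2-SVP on the data set's geometries.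

Now the solution, and you begin with the drawn structures. What sits on C5 in the reactant? A methyl group, a nitrogen, the hydrogen H5 and the oxygen O1, which carries H1. In the products the two hydrogens are bonded to each other, and the oxygen is doubly bonded to carbon. So you can list the changes. C5-H5 breaks. O1-H1 breaks. H1-H5 forms. C5-O1 rises to a double bond. Which atoms take part? C5, H5, H1 and O1, and you see that they close a ring of four atoms at the saddle point.

What would one guess from the structures alone? The forecaster reasoned that losing dihydrogen in one tight four-atom arrangement should be costly, because the hydrogen on carbon was thought to be poorly acidic. The forecaster argued that the nitrogen on C5 should stabilise positive character growing on that carbon, and it reasoned that the methyl group would help somewhat too. The forecaster concluded that the barrier should lie below that of a plain alcohol. For the geometry, the forecaster pictured the two hydrogens close to a finished molecule. It thought the bond from oxygen to hydrogen would be clearly stretched.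

How high is the climb? The calculation gives a barrier in electronic energy at B3LYP-D3/TZVP in the gas phase (above the reactant as the data set optimised it on its own) that comes to 72.2 kcal/mol. On the barrier: the blind forecast of 78.0 kcal/mol for the barrier in electronic energy at B3LYP-D3/TZVP in the gas phase (above the reactant as the data set optimised it on its own) lies 5.8 kcal/mol over the calculated value. For the balance between the two sides the calculation gives a reaction energy in electronic energy at B3LYP-D3/TZVP in the gas phase (between the molecules of the two sides, each as the data set optimised it on its own) that comes to 5.3 kcal/mol. For the way back it gives a reverse barrier in electronic energy at B3LYP-D3/TZVP in the gas phase (above the separate products, each as the data set optimised it on its own) that comes to 66.9 kcal/mol.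

What does the four-atom ring look like? The calculated saddle point shows 1.26 Å for H1-H5 and 2.00 Å for C5-H5 and 1.11 Å for O1-H1 at the transition state. On the distance between the two hydrogens: the forecast of 0.98 Å for H1-H5 is 0.28 Å shorter than the calculated value. On the bond from oxygen to its hydrogen: the forecast of 1.32 Å for O1-H1 is 0.21 Å longer than the calculated value.

How far has each bond changed? You need a measure for that: the charges are IAO charges and the bond orders are of Wiberg's kind, in the IAO basis, at B3LYP-D3(BJ)/def2-SVP on the data set's geometries. On the bond from carbon to hydrogen and the new bond between the hydrogens: C5-H5 stands at 80% of its change in bond order at the transition state, and H1-H5 stands at 29% of its change in bond order. For the third of them, O1-H1 stands at 43% of its change in bond order. The carbon-oxygen bond has a bond order of 1.15 for C5-O1. And where does the charge sit? The calculation puts -0.46 e on H5 and 0.47 e on C5. On the oxygen side of the ring it puts -0.56 e on O1 and 0.29 e on H1. How evenly do the bonds change? The calculation gives a synchronicity of 0.72 at the transition state.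

Answer: a barrier of 72.2 kcal/mol in electronic energy at B3LYP-D3/TZVP in the gas phase (above the reactant as the data set optimised it on its own); C5-H5 further along than H1-H5 at the transition state.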